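The bonds to be made and broken come off the drawing: in `C=[C:3](C)[CH2:8][C:7](=O)[NH:6]O>>O=[C:7]=[CH2:8].C=[C:3](C)[NH:6]O`, N6-C3 forms, C8-C3 breaks, N6-C7 breaks, and C8-C7 rises to a double bond. Read the reactant atom by atom. C3 carries a methyl group and a terminal methylene and is joined to C8; C8 is joined to the carbonyl carbon C7; C7 is joined to N6, which bears a hydroxy group. On the right of the arrow, C7 and C8 leave as `[CH2:8]=[C:7]=O`, and N6 sits on C3 in `C=[C:3](C)[NH:6]O`. So the nitrogen changes its carbon partner, and the link between C3 and C8 is given up, all in the same step.

A careful reader asks what a drawing of the two ends leaves open. Where along the way does the transition state lie? Do the bonds change together, or one after the other? How high is the climb, and how do the two products compare in energy with the reactant?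

Two conventions have to be fixed ahead of any number. The bond orders are of Wiberg's kind, in the IAO basis. Unless something else is named, an energy here is an electronic energy at B3LYP-D3(BJ)/def2-SVP in the gas phase, and a barrier is counted from the minimum at the reactant end of the path.

To have something to look at, pick a point on the climb and take three things: the distance between N6 and C3, the length of C8-C3, and the length of N6-C7. 24% into the stretch of the path in which the bonds change, the electronic energy at B3LYP-D3(BJ)/def2-SVP in the gas phase stands at 55.2 kcal/mol above the minimum at the reactant end of the path; N6-C3 is 1.83 Å long (bond order 0.45), C8-C3 is 1.64 Å long (0.93), N6-C7 is 1.48 Å long (0.89).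

Now the question of place. Where on that stretch is the saddle point? The transition state comes at 46% of the stretch of the path in which the bonds change. Does that put it nearer one end of the change than the other? Judged by how far the bond changes have come, the transition state is central. At the transition state the reacting atoms N6, C3, C8 and C7 form a ring of four atoms.

How much does it cost to reach it? For that height the calculation gives a barrier of 84.6 kcal/mol in electronic energy above the minimum at the reactant end of the path at B3LYP-D3(BJ)/def2-SVP in the gas phase. Beside it stands a barrier of 85.6 kcal/mol in electronic energy above the minimum at the reactant end of the path at ωB97M-V/def2-TZVP//B3LYP-D3(BJ)/def2-SVP in the gas phase.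

The timing needs a separate look, bond by bond. How does the new bond stand against each of the two breaking ones at the saddle point? N6-C3 is further along than C8-C3 at the transition state, and at the transition state, N6-C7 is less advanced than N6-C3. Does the path divide into separate stages? Along the path the bonds change in one stage. Each bond also has its own mark on the path. N6-C3 reaches half of its change at 32% of the stretch of the path in which the bonds change; C8-C3 reaches half of its change at 46% of that stretch; N6-C7 reaches half of its change at 63% of that stretch. As for the sequence of the bond that forms and the nitrogen's old bond, along the path N6-C3 changes before N6-C7.

What remains to inspect is the close of that stretch. What is left of the two bonds that break, and what has the new bond become? 100% into the stretch of the path in which the bonds change, the electronic energy at B3LYP-D3(BJ)/def2-SVP in the gas phase stands at 43.2 kcal/mol above the minimum at the reactant end of the path; N6-C3 is 1.40 Å long (bond order 1.09), C8-C3 is 2.93 Å long (0.00), N6-C7 is 2.19 Å long (0.17). The point at 100% of that stretch is not the path's end: its energy stands 8.9 kcal/mol above the minimum at the product end of the path. The computed balance of the step is a reaction energy of 34.3 kcal/mol in electronic energy between the minima at the two ends of the path at B3LYP-D3(BJ)/def2-SVP in the gas phase.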